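What has to happen to the bonds in `CCOC(=O)[C:3](COC/[CH:8]=[CH:4]/[CH:5]=[CH2:6])=[CH2:9]>>CCOC(=O)[C@:3]12COC[C@@H:8]1[CH:4]=[CH:5][CH2:6][CH2:9]2`, and how high is the barrier for it?

Two new bonds have to be made: C6-C9 and C8-C3. No bond has to be broken outright. What gets given up is double-bond character: C9-C3 drops to a single bond, C4-C8 drops to a single bond and C6-C5 drops to a single bond, while C5-C4 rises to a double bond.

Now look at where those atoms sit in the reactant, `[CH2:6]=[CH:5]/[CH:4]=[CH:8]/COC[C:3](=[CH2:9])C(=O)OCC`. The chain C8, C4, C5, C6 is a diene, with a double bond between C8 and C4, a single bond between C4 and C5, and a double bond between C5 and C6, which gives it a methylene end at C6. The other double bond lies between C3 and C9, again with a methylene end, at C9. C3 also carries the ethyl ester group. A tether of three atoms, a methylene group, the ether oxygen and a second methylene group, runs from C3 to C8 and keeps both halves in one molecule. The two ends of the diene, C6 and C8, pair with the two carbons of the other double bond: C6 with the methylene end C9, and C8 with the ester-bearing C3.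

Follow the atoms round in the product, `CCOC(=O)[C@@:3]12[CH2:9][CH2:6][CH:5]=[CH:4][C@H:8]1COC2`. C3, C8, C4, C5, C6 and C9 now make up a six-membered carbon ring, whose one double bond lies between C4 and C5. The tether and the new bond between C3 and C8 complete a second ring of five atoms: C3, the two methylene carbons, the oxygen and C8. The two rings share C3 and C8, with the ester group on C3 and a hydrogen on C8. All these changes belong to one reaction step, and the transition state has the shape trans, with the ester carbonyl group s-cis to the reacting C9-C3 double bond.

No structure was relaxed in a solvent: each number there rests on single points at the gas-phase geometries and is set against the gas phase; energies are electronic, at B3LYP-D3(BJ)/def2-SVP, the barrier counted from the minimum at the reactant end of the path; 0.5 kcal/mol or less counts as about the same.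

For this ring closure the calculation finds a barrier of 16.8 kcal/mol in the gas phase.

Acetonitrile lowers the barrier by 1.0 kcal/mol in the conductor-like model and lowers it by 1.2 kcal/mol in SMD.

Toluene lowers the barrier by 0.6 kcal/mol in the conductor-like model and lowers it by 0.7 kcal/mol in SMD.

In the conductor-like model the barrier comes out about the same in acetonitrile and in toluene: 0.4 kcal/mol apart.

The charges are IAO charges.

The labelled atoms are the six carbons C3, C4, C5, C6, C8 and C9 as drawn: C6-C9 and C8-C3 form at them, C5-C4 rises to a double bond, and C6-C5, C4-C8 and C9-C3 each drop to a single bond.

At the transition state the labelled atoms bear about as much charge, signs aside, as at the reactant end of the path.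

Take 100 steps computed alike whose labelled atoms bear about as much charge, signs aside, at the transition state: acetonitrile in the conductor-like model lowers the barrier in 46 of them, leaves it about the same in 36 and raises it in 18; this step is among the 46 with the lower barrier; in SMD acetonitrile lowers this step's barrier.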